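An anion and a primary bromide. The forecaster thought at once of a backside displacement at carbon. Let me lay the pieces out before I follow that thought.

The reaction is `C[O-:2].COC[CH2:4][Br:6]>>COC[CH2:4][O:2]C.[Br-:6]`. To fix the names, partner A is `C[O-:2]`, which bears O2, and partner B is `COC[CH2:4][Br:6]`, which bears C4 and Br6. Two bonds change. O2-C4 forms. C4-Br6 breaks. C4 is a methylene carbon, and its carbon neighbour carries a methoxy group. The negative charge is drawn on O2 at the start and on Br6 at the end. That much I can read off the drawing.

Now the forecaster's line of thought. The forecaster reasoned that bromide should leave readily and that the compact, strong nucleophile should keep the intrinsic cost down. It reasoned that a polar medium would stabilise the anion at the start, so the barrier would be pushed up. It thought that no deep complex of ion and dipole would form on the way in. The forecaster argued that the oxygen one carbon removed from C4 should make that carbon a little more electrophilic, so that the barrier would come down slightly. It expected no extra hindrance from that group. For the geometry, the forecaster assumed that a strong nucleophile and a good leaving group would give a saddle point balanced in bond orders. It pictured both changing bonds as stretched by like fractions of their normal lengths, and it guessed a central position.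

I go on to the calculation, geometry before energy. How many stages are there? On that point the path runs in one stage. The saddle point carries a single imaginary frequency of 392i cm-1. I look at the motion in that mode: of the stretching of the two forming and breaking bonds in the imaginary mode, O2-C4 makes up 61%, and of the stretching of the two forming and breaking bonds in the imaginary mode, C4-Br6 makes up 39%.

Next, the distances. I take the forming bond. The optimised saddle point has O2-C4 at 2.33 Å at the transition state. For reference, the same contact ends as O2-C4 at 1.42 Å at the product end of the path. On this distance, the blind forecast of 2.05 Å for O2-C4 at the transition state came out 0.28 Å too short.

Then the breaking bond. It starts as C4-Br6 at 2.00 Å at the reactant end of the path. At the top of the path I find C4-Br6 at 2.29 Å at the transition state. The forecast of 2.45 Å for C4-Br6 came out 0.16 Å too long.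

Lengths alone do not tell me how far the bonding has changed. I need bond orders, and I need to say what I mean by them: by bond order is meant the Wiberg bond order in the IAO basis, by charge the IAO charge, at B3LYP-D3(BJ)/ma-def2-SVP (with p functions on hydrogen). The computed values are a bond order of 0.23 for O2-C4 at the transition state and a bond order of 0.62 for C4-Br6. As fractions of the whole change, O2-C4 has made 21% of its change in bond order, and C4-Br6 has made 34% of its change in bond order. One figure for both: on average the two forming and breaking bonds stand at 27% of their change in bond order. The structure also shows a synchronicity of 0.76 at the transition state. Charge has begun to move as well, and partner A has given up 0.21 e of charge at the transition state. Where on the path does that put the saddle point? The blind forecast that the transition state would be central does not hold: the transition state is early.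

Now the energies. The convention comes in here, once: energies are given in electronic energy at ωB97M-V/def2-TZVP//B3LYP-D3(BJ)/ma-def2-SVP (with p functions on hydrogen) in a conductor-like polarizable continuum model of acetonitrile, unless something else is named, and a barrier is counted from the separated molecules; the geometries were optimised in that medium too. I ask what each partner pays to reach its shape at the saddle point. The answer is that the electronic distortion energy of partner A at B3LYP-D3(BJ)/ma-def2-SVP (with p functions on hydrogen) in a conductor-like polarizable continuum model of acetonitrile, 0.1 kcal/mol, is smaller than that of partner B, 10.5 kcal/mol. Against that cost stands an electronic interaction energy of -6.2 kcal/mol between the two distorted partners at the transition state at B3LYP-D3(BJ)/ma-def2-SVP (with p functions on hydrogen) in a conductor-like polarizable continuum model of acetonitrile. The bookkeeping closes, for the 0.1 kcal/mol of electronic energy to distort partner A, the 10.5 kcal/mol of electronic energy to distort partner B and the electronic interaction energy of -6.2 kcal/mol between them add up to the barrier of 4.4 kcal/mol in electronic energy above the separated molecules at B3LYP-D3(BJ)/ma-def2-SVP (with p functions on hydrogen) in a conductor-like polarizable continuum model of acetonitrile.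

What lies at the end of the path? The two sides are separated by a -55.0 kcal/mol reaction energy in electronic energy between the separate, relaxed molecules of the two sides at ωB97M-V/def2-TZVP//B3LYP-D3(BJ)/ma-def2-SVP (with p functions on hydrogen) in a conductor-like polarizable continuum model of acetonitrile.

One question is left, the height of the climb itself. The calculation finds a barrier of 4.3 kcal/mol in electronic energy above the separated molecules at ωB97M-V/def2-TZVP//B3LYP-D3(BJ)/ma-def2-SVP (with p functions on hydrogen) in a conductor-like polarizable continuum model of acetonitrile. Set against that figure, the blind forecast of 18.0 kcal/mol for the barrier in electronic energy above the separated molecules at ωB97M-V/def2-TZVP//B3LYP-D3(BJ)/ma-def2-SVP (with p functions on hydrogen) in a conductor-like polarizable continuum model of acetonitrile came out 13.7 kcal/mol too high.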